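The frontier orbital energies of the two reacting molecules open the analysis of this step: `N#CC[C:7](CC#N)=[O+:9][O-:1].Fc1cc(F)cc(C[OH:2])c1>>N#CC[C:7](CC#N)([O:9][OH:1])[O:2]Cc1cc(F)cc(F)c1`. Partner A is `N#CC[C:7](CC#N)=[O+:9][O-:1]`, which bears O1, C7 and O9, and partner B is `[OH:2]Cc1cc(F)cc(F)c1`, which bears O2 and H2. Partner A has the HOMO of partner A at -7.4 eV at B3LYP-D3(BJ)/def2-SVP and the LUMO of partner A at -3.1 eV at B3LYP-D3(BJ)/def2-SVP. Partner B has the HOMO of partner B at -7.0 eV at B3LYP-D3(BJ)/def2-SVP and the LUMO of partner B at -0.8 eV at B3LYP-D3(BJ)/def2-SVP. Which of the two possible pairings of an occupied with an empty orbital lies closer in energy, and which partner does it mark as the one giving electrons? The gap from the HOMO of partner B to the LUMO of partner A at B3LYP-D3(BJ)/def2-SVP, 3.9 eV, is smaller than the gap from the HOMO of partner A to the LUMO of partner B at B3LYP-D3(BJ)/def2-SVP, 6.6 eV.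

As drawn, from left to right, this step is an addition of the O-H bond of a single water or alcohol molecule across a carbonyl oxide, computed in the gas phase.

The drawing shows that two bonds form and one breaks: C7-O2 forms, O1-H2 forms and O2-H2 breaks. C7-O9 drops to a single bond, and O9 stays between C7 and O1. As drawn, O9 bears a formal positive charge and O1 a formal negative charge, whereas the product has no formal charges. C7 carries two methylene groups, each capped by a cyano group, and in the product it bears four substituents: these two methylene carbons, O9 and O2. O2 sits on a methylene group that links it to a benzene ring with fluorine atoms at both meta positions.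

Three matters remain open. Does the path pass through an intermediate? How far has each of the three bonds come at the saddle point? Does that point lie nearer the reactants or the product?

The path has a single stage. The optimised saddle point has 1.99 Å for C7-O2 and 1.46 Å for O1-H2 and 1.07 Å for O2-H2 at the transition state. The path starts from O2-H2 at 0.99 Å at the reactant end of the path and ends with C7-O2 at 1.40 Å at the product end of the path and O1-H2 at 0.98 Å. By bond order is meant the Wiberg bond order in the IAO basis, by charge the IAO charge, at B3LYP-D3(BJ)/def2-SVP. In these terms the saddle point carries a C7-O2 bond order of 0.34 at the transition state, an O1-H2 bond order of 0.27 and an O2-H2 bond order of 0.61. The bond between C7 and O9 stands at a C7-O9 bond order of 1.37. At the transition state, O1-H2 and O2-H2 are about equally far along. The three forming and breaking bonds have made 26% of their change in bond order on average at the transition state, and the saddle point is early.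

Which motion carries the system across this point? The calculation finds a single imaginary frequency of 383i cm-1, and of the stretching of the three forming and breaking bonds in the imaginary mode, O1-H2 makes up 63%.

What does it cost to bend each partner into shape? Unless the sentence names something else, read every energy as free energy (low modes after Grimme, 1 atm) at PBE0-D3(BJ)/def2-TZVP on geometries from B3LYP-D3(BJ)/def2-SVP in the gas phase and every barrier as measured from the separated molecules. The electronic distortion energy of partner B at B3LYP-D3(BJ)/def2-SVP in the gas phase, 9.2 kcal/mol, is smaller than that of partner A, 19.7 kcal/mol. The computed structure pays this with an electronic interaction energy of -38.7 kcal/mol between the two distorted partners at the transition state at B3LYP-D3(BJ)/def2-SVP in the gas phase.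

How high is the barrier, and where does the step end? The computed step has a barrier that comes to 11.9 kcal/mol above the separated molecules, in free energy (low modes after Grimme, 1 atm) at PBE0-D3(BJ)/def2-TZVP//B3LYP-D3(BJ)/def2-SVP in the gas phase. Its end point lies at a reaction energy of -31.6 kcal/mol between the separate, relaxed molecules of the two sides, in free energy (low modes after Grimme, 1 atm) at PBE0-D3(BJ)/def2-TZVP//B3LYP-D3(BJ)/def2-SVP in the gas phase.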